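Let us put the drawing on the board: `c1(ncccc1/[CH:5]=[N:3]/c1ccc(cc1)F)-c1ccccc1.O=[C:10]([OH:2])[C@@H]1CCC[N:1]1[C:9]1=[CH:7]CCCC1>>[NH:3]([C@H:5]([C@H:7]1CCCC/[C:9]1=[N+:1]1/[C@@H](CCC1)[C:10]([O-:2])=O)c1c(-c2ccccc2)nccc1)c1ccc(cc1)F`.

The forecaster thought at first sight of one concerted but uneven act: C7 should attack C5 and the carboxylic acid should deliver H2 to N3. The forecaster pictured N1 pushing electron density through C9 into C7. The forecaster argued that attack on a neutral imine without the acid would build up a poorly stabilised anion at N3 and that this would be prohibitive in the gas phase. It reasoned that proton transfer should therefore be well advanced at the transition state. It also reasoned that N3 should become strongly basic with the pyramidalisation of C5. The forecaster expected N3-H2 to be only moderately stretched beyond a normal bond.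

For the new carbon-carbon bond the forecaster expected a long distance at the transition state. It judged that this bond should be fairly advanced all the same, since the proton shift should compensate for the charge separation.

The energy called for a balance. The forecaster reasoned that the contact between the acid and the imine should offset much of the intrinsic cost, along with the attraction between the large partners. Against this the forecaster judged that charge separation in the gas phase and the ordered ring should exact a price. It concluded that a positive barrier should remain.

Now we go back to the board and read the two sides for ourselves. The drawing shows an addition of a proline enamine to an imine. In the reactants H2 sits on O2. N3 carries a fluorophenyl ring, and C5 carries a pyridine ring that bears a phenyl group. Three bonds change outright: C5-C7 and N3-H2 form, and H2-O2 breaks. In the product C9-C7 has dropped to a single bond, N1-C9 has risen to a double bond, and N3-C5 has dropped to a single bond. The product carries a formal positive charge on N1 and a formal negative charge on O2.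

The origin of both energies and geometries is the neural network potential OrbMol v2. Gas-phase electronic energy is meant, measured from the separated molecules.

How high does the barrier lie? The computation gives a 3.8 kcal/mol barrier. The blind forecast of 6.0 kcal/mol for the barrier ended up 2.2 kcal/mol too high. For the overall step we have a -15.5 kcal/mol reaction energy between the separate, relaxed molecules of both sides. One initial conformer stands behind the barrier.

Now the carbon-carbon bond. The computed saddle point shows C5-C7 at 2.36 Å at the saddle. The forecast of 2.05 Å for C5-C7 proved 0.31 Å too short. The product has C5-C7 measuring 1.58 Å at the path's product end.

We want bond orders next, for the atoms around that bond. GFN2-xTB provided the bond orders, of Wiberg's kind. The saddle point shows a bond order of 0.25 for C5-C7 at the saddle and a bond order of 1.39 for N3-C5. On the enamine side we read a bond order of 1.44 for C9-C7 and a bond order of 1.33 for N1-C9. The carboxyl group contributes a bond order of 1.43 for O2-C10.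

That leaves H2, the atom shared between O2 and N3. Its two bonds show a bond order of 0.08 for H2-O2 and a bond order of 0.81 for N3-H2. On the oxygen side, the reactant has an H2-O2 distance of 0.97 Å at the reactant end, and the saddle point has an H2-O2 separation of 1.67 Å in the transition state. On the nitrogen side, the product has N3-H2 at 1.02 Å at the product end, and the saddle point has N3-H2 of length 1.04 Å at the transition state. The forecast of 1.15 Å for N3-H2 turned out 0.11 Å too long. The potential approximates ωB97M-V in def2-TZVPD. To agree with DFT on steps of this kind, the energy of the saddle point was lowered by three tenths of a kcal/mol. Electronic energies include no zero-point energy, and a hydrogen moves in this step.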